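A: Follow the ring of atoms in which the bonds change, in this step: `CO[C:6]([O:8][C@@H:2](c1ccc(Cl)cc1)[CH:5]=[CH2:4])=[CH2:3]>>CO[C:6](=[O:8])[CH2:3][CH2:4]/[CH:5]=[CH:2]\c1ccc(Cl)cc1`.

B: Which atoms are they?

A: Go round in order: C2, O8, C6, C3, C4, C5. At the saddle point these six reacting atoms form a ring, and its shape is a chair.

B: And the substituents on the drawn structures?

A: C2 carries the chlorophenyl group. C6 carries the methoxy group, and in the product C6 is the carbonyl carbon of a methyl ester.

B: What has to change around those six atoms?

A: C3-C4 forms and O8-C2 breaks. C6-O8 rises to a double bond, and C2-C5 rises to a double bond. C3-C6 drops to a single bond, and C5-C4 drops to a single bond.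

A: The step drawn here, read from left to right, is a Claisen-type [3,3]-sigmatropic rearrangement of an allyl vinyl or allyl aryl ether, sulfide or amine.

B: Where were the structures found?

A: The saddle point and the minima on both sides were optimised at B3LYP-D3(BJ)/def2-SVP. Every other level in this comparison is a single point on those structures.

B: Then three questions stay open. How high is the barrier? What does each of the other levels do to it? And what reaction energy does each level give?

A: For all that comes now, the setting, unless another is named: electronic energy, B3LYP-D3(BJ)/def2-SVP, the gas phase, with a barrier measured from the reactant at its lowest located minimum.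

B: Take the shifts ahead of the barriers. Start with the two levels that carry the same functional name as the reference, minus its dispersion term in the name. What does the first do?

A: With B3LYP-D3(BJ)/def2-SVP as the reference, B3LYP/6-31G(d)//B3LYP-D3(BJ)/def2-SVP gives a barrier, counted from the reactant at its lowest located minimum, that is 1.6 kcal/mol higher, in electronic energy in the gas phase.

B: And the second, with the other basis set?

A: With B3LYP-D3(BJ)/def2-SVP as the reference, B3LYP/def2-SVP//B3LYP-D3(BJ)/def2-SVP gives a barrier, counted from the reactant at its lowest located minimum, that is 3.2 kcal/mol higher, in electronic energy in the gas phase.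

B: Now a different functional and a different basis set.

A: With B3LYP-D3(BJ)/def2-SVP as the reference, M06-2X/6-311+G(d,p)//B3LYP-D3(BJ)/def2-SVP gives a barrier, counted from the reactant at its lowest located minimum, that is 6.6 kcal/mol higher, in electronic energy in the gas phase.

B: The last level?

A: With B3LYP-D3(BJ)/def2-SVP as the reference, ωB97X-D/def2-TZVP//B3LYP-D3(BJ)/def2-SVP gives a barrier, counted from the reactant at its lowest located minimum, that is 6.3 kcal/mol higher, in electronic energy in the gas phase.

B: Now the barriers themselves, in that same order of levels, with the reference at the head.

A: Keeping the structures of the saddle point and of the minima on both sides as B3LYP-D3(BJ)/def2-SVP gave them, the barrier in electronic energy above the reactant at its lowest located minimum in the gas phase is 19.3 kcal/mol at B3LYP-D3(BJ)/def2-SVP, 20.9 kcal/mol at B3LYP/6-31G(d), 22.5 kcal/mol at B3LYP/def2-SVP, 25.9 kcal/mol at M06-2X/6-311+G(d,p) and 25.6 kcal/mol at ωB97X-D/def2-TZVP.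

B: And the reaction energies, level by level, from the reactant to the ester?

A: The calculation ends the step with a reaction energy that comes to -38.5 kcal/mol in electronic energy between the reactant and the product, each at its lowest located minimum at B3LYP-D3(BJ)/def2-SVP in the gas phase. The two single points of the same functional name come to a reaction energy that comes to -41.0 kcal/mol in electronic energy between the reactant and the product, each at its lowest located minimum at B3LYP/6-31G(d)//B3LYP-D3(BJ)/def2-SVP in the gas phase, and then a reaction energy that comes to -40.0 kcal/mol in electronic energy between the reactant and the product, each at its lowest located minimum at B3LYP/def2-SVP//B3LYP-D3(BJ)/def2-SVP in the gas phase. Next stands a reaction energy that comes to -35.9 kcal/mol in electronic energy between the reactant and the product, each at its lowest located minimum at M06-2X/6-311+G(d,p)//B3LYP-D3(BJ)/def2-SVP in the gas phase. The last level gives a reaction energy that comes to -38.7 kcal/mol in electronic energy between the reactant and the product, each at its lowest located minimum at ωB97X-D/def2-TZVP//B3LYP-D3(BJ)/def2-SVP in the gas phase.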